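The methyl member: `C[C@H:6]1[CH:7]=[CH:9][CH2:2][N:5]=[N:4]1>>C/[CH:6]=[CH:7]\[CH:9]=[CH2:2].[N:5]#[N:4]`. The 4-pyridyl member: `c1cc([C@@H:6]2[CH:7]=[CH:9][CH2:2][N:5]=[N:4]2)ccn1>>c1cc(/[CH:6]=[CH:7]\[CH:9]=[CH2:2])ccn1.[N:4]#[N:5]`.

One class holds both reactions shown: taken from left to right as drawn, either one is a retro-Diels-Alder loss of dinitrogen from a 3,6-dihydropyridazine to a diene.

The single change between the two structures is the group on C6: a methyl group in the methyl member, a 4-pyridyl ring in the 4-pyridyl member, joined through the ring carbon across from its nitrogen. Everything else in these notes goes for both members. The left-hand side is one molecule, a six-membered ring running C6, C7, C9, C2, N5, N4 and back to C6. The right-hand side is two molecules: an open-chain diene with the carbon sequence C6, C7, C9, C2, and dinitrogen made of N4 and N5. Gone on the right-hand side are C6-N4 and C2-N5, the two bonds that tie the nitrogens to carbon, so the ring is open. C6-C7 rises to a double bond, and so does C9-C2. N5-N4 rises to a triple bond. C7-C9 drops to a single bond. On the left-hand side the group sits directly on an atom whose bonds change: C6, the ring carbon bonded to N4. On the right-hand side it stays on C6, now one end of the diene and part of the double bond C6-C7.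

Only the medium changes; the reaction energies stay electronic and at B3LYP-D3(BJ)/def2-SVP; both reaction energies are defined alike: the difference between the separate, relaxed molecules of the two sides, with the left-hand side subtracted; reactants and products keep their gas-phase structures, and the solvent model is applied to these in a single-point calculation; which member has the lower, that is the more negative, reaction energy is said only for differences above 1.0 kcal/mol.

For the reaction energy in the gas phase the calculation returns -33.0 kcal/mol for the methyl member and -35.1 kcal/mol for the 4-pyridyl member; the difference comes to 2.1 kcal/mol, and the lower value belongs to the 4-pyridyl member.

The methyl member's reaction energy in a conductor-like polarizable continuum model of toluene amounts to -31.2 kcal/mol, the 4-pyridyl member's to -33.6 kcal/mol; the two differ by 2.4 kcal/mol, with the 4-pyridyl member the lower.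

Subtracting the methyl member's reaction energy from the 4-pyridyl member's gives the energy of a formal exchange: the 4-pyridyl member's reaction forwards, the methyl member's backwards.

Between the gas phase and the conductor-like model of toluene the shifts in reaction energy are +1.8 kcal/mol for the methyl member, +1.5 kcal/mol for the 4-pyridyl member: the difference goes from -2.1 kcal/mol to -2.4 kcal/mol, a change of 0.3 kcal/mol.

For this class the count runs over 315 pairs, which draw on 253 reactions: this change of medium shifts a reaction energy by 1.7 kcal/mol and the difference within a pair by 0.2 kcal/mol, median sizes; in eight pairs out of ten the difference changes by at most 0.4 kcal/mol; ranking is possible in the gas phase for 240 pairs: in the conductor-like model of toluene the ranking comes out the same in 233, opposite in none, too close to call in 7; this pair is one of the pairs counted for the class.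

For a pair of the class that was not counted, the difference in the conductor-like model of toluene can be put equal to the one in the gas phase, a rule that is off by 0.4 kcal/mol or less eight times out of ten; of the 240 ranked pairs the ranking survives in 233; single reaction energies are shifted at least twice as much, 1.7 kcal/mol against 0.2 kcal/mol in the median; what is measured is the change of medium, not the error of the continuum model.

This pair: a change of 0.3 kcal/mol in the difference, within the 0.4 kcal/mol that covers eight pairs in ten; the ranking is the same both times: the 4-pyridyl member lies lower in the gas phase and in the conductor-like model of toluene.

How often such an estimate holds was counted on some computed cases of the class; for further cases it may hold less often.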